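`CC(C[CH:9](C)N)[CH:6]=O`

Let us write the four changes on the board. C9-C6 forms and H9-H6 forms; C9-H9 breaks and C6-H6 breaks. The reactant is `CC(N)CC(C)C=O`, drawn with labels as `CC(C[CH:9](C)N)[CH:6]=O`. C9 is the carbon that carries the amino group, a methyl group and the hydrogen H9. C6 is the aldehyde carbon, double-bonded to oxygen and carrying H6. Between C9 and C6 the chain has two more carbons, a methylene and a carbon with a methyl group, so joining C9 to C6 closes a ring of four carbons. That ring is the product `CC1CC(C)(N)C1=O`, a cyclobutanone with the amino group and a methyl group on the carbon next to the carbonyl. The two hydrogens leave as `[H][H]`.

The reacting atoms themselves, C9, H9, H6 and C6, also make a ring of four atoms at the transition state. Each carbon gives up a hydrogen and takes the other carbon as a partner, while the two hydrogens take each other.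

What do we want to know? How high is the barrier? Where on the path does the transition state lie? And of the two bonds at C9, the one to H9 and the one to C6, which changes first?

We need two conventions on the board for this walk along the path. For the bonds, by bond order is meant the Wiberg bond order in the IAO basis. For the energies, what follows is electronic energy at B3LYP-D3(BJ)/def2-SVP in the gas phase wherever nothing else is named, with each barrier counted from the minimum at the reactant end of the path.

Now we walk from the reactant end. We stop at a place where all four atoms are within sight of each other, and we look at the two bonds to hydrogen and at the gap between the two carbons. The calculation gives us this much: at 26% of the stretch of the path in which the bonds change the electronic energy at B3LYP-D3(BJ)/def2-SVP in the gas phase is 36.3 kcal/mol above the minimum at the reactant end of the path, with H9-H6 at 1.70 Å (bond order 0.00), C9-C6 at 2.21 Å (0.10), C9-H9 at 1.14 Å (0.66), C6-H6 at 1.12 Å (0.87).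

Where is the top? According to the calculation, the transition state comes at 63% of the stretch of the path in which the bonds change. The climb to it comes out of the calculation as a barrier of 87.2 kcal/mol in electronic energy above the minimum at the reactant end of the path at B3LYP-D3(BJ)/def2-SVP in the gas phase. On the same geometries the calculation also gives a barrier of 91.7 kcal/mol in electronic energy above the minimum at the reactant end of the path at ωB97M-V/def2-TZVP//B3LYP-D3(BJ)/def2-SVP in the gas phase.

Next we step over the top and look on the product side. The things to watch there are the distance between the two hydrogens, the distance between the two carbons, and what each carbon still holds of its old hydrogen. In the calculation, at 74% of the stretch of the path in which the bonds change the electronic energy at B3LYP-D3(BJ)/def2-SVP in the gas phase is 78.1 kcal/mol above the minimum at the reactant end of the path, with H9-H6 at 0.85 Å (bond order 0.60), C9-C6 at 1.89 Å (0.60), C9-H9 at 2.04 Å (0.02), C6-H6 at 1.73 Å (0.15).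

That leaves the question about C9, the atom that trades one partner for another. Here the calculation gives an order: along the path C9-C6 lags behind C9-H9.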